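The forecaster pictured a carboxamide carbon migrating across a ring of four atoms, a shift that should pay for badly compressed ring angles. Let us put both structures on the board, `[H]/N=[C:9](/[C:6](O)=[O:5])[C:1](N)=O` going to `N=[C:9]=[C:6](O)[O:5][C:1](N)=O`. In the reactant, C9 carries the imine nitrogen, the amide carbon C1 and the acid carbon C6, and O5 is the carbonyl oxygen on C6. In the product, O5 stands between C6 and C1, and C9 sits in a cumulated chain with its nitrogen and C6. So C1-O5 forms and C1-C9 breaks in the same step, while C6-C9 rises to a double bond and C6-O5 drops to a single bond.

Now we follow the forecaster's thinking through that ring. The forecaster mistakenly reasoned that the migrating carbon would have to become nearly pentacoordinate, though this trigonal carbon can become at most tetracoordinate in the shift. It thought that the amide conjugation of that carbon would be partly disrupted. The forecaster argued that the electron pairs would move along poorly aligned paths. Neither the imine nitrogen nor the acid hydroxyl was thought to help. The forecaster concluded that the barrier should be the one typical of four-centre acyl shifts. The forecaster reasoned that a cumulated ketenimine unit in place of a conjugated imino acid should make the step uphill. It concluded that the saddle should then lie late, with C1-C9 stretched and C1-O5 already short. The forecaster inferred a definite figure for the barrier and a definite length for each of those two bonds.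

Let us turn to the calculation and begin with the saddle point itself. We find there a single imaginary frequency of 694i cm-1. We can watch the atoms move along that mode. C1-O5 makes up 45% of the stretching of the two forming and breaking bonds in the imaginary mode, and C1-C9 makes up 55% of the stretching of the two forming and breaking bonds in the imaginary mode. Looking along the whole path, the path has a single stage.

Next we take the lengths, beginning with the breaking bond. The optimised reactant has C1-C9 at 1.54 Å at the reactant end of the path. On the saddle point we find C1-C9 at 2.17 Å at the transition state. The forecast of 2.05 Å for C1-C9 was 0.12 Å too short, which counts as a hit.

Now we go to the other side of the ring, where the new bond forms. The optimised product has C1-O5 at 1.39 Å at the product end of the path. Returning to the saddle point, we find C1-O5 at 1.68 Å at the transition state. Concerning this new bond, the forecast of 1.95 Å for C1-O5 was 0.27 Å too long.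

For the electronic side of the story we need a convention on the board: by bond order is meant the Wiberg bond order in the IAO basis, by charge the IAO charge, at B3LYP-D3(BJ)/def2-SVP. We go atom by atom. For the migrating carbon the calculation has a charge of 0.39 e on C1 at the reactant end of the path and a charge of 0.52 e on C1 at the transition state. For the carbon it leaves we have a charge of 0.06 e on C9 at the reactant end of the path and a charge of -0.14 e on C9 at the transition state. For the oxygen that receives it we have a charge of -0.46 e on O5 at the reactant end of the path and a charge of -0.38 e on O5 at the transition state.

Where do the bonds of the ring stand at the saddle point? The two bonds to the migrating carbon show a bond order of 0.52 for C1-O5 and a bond order of 0.30 for C1-C9. The two bonds of the acid unit show a bond order of 1.20 for C6-C9 and a bond order of 1.31 for C6-O5. C1-O5 has covered 56% of the way to its product bond order, and C1-C9 has covered 69% of the way to its product bond order. The two forming and breaking bonds have made 63% of their change in bond order on average, and we also note a synchronicity of 0.89 at the transition state. The blind forecast that the transition state would be late holds: this is a late transition state.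

That leaves the energies, so we write down how we count them: barriers are counted from the minimum at the reactant end of the path; unless something else is named they are given in electronic energy, in the gas phase, at ωB97M-V/def2-TZVP//B3LYP-D3(BJ)/def2-SVP. The step as a whole comes with a 43.8 kcal/mol reaction energy in electronic energy between the minima at the two ends of the path at ωB97M-V/def2-TZVP//B3LYP-D3(BJ)/def2-SVP in the gas phase. For the saddle point, the calculation gives a barrier in electronic energy above the minimum at the reactant end of the path at ωB97M-V/def2-TZVP//B3LYP-D3(BJ)/def2-SVP in the gas phase that comes to 82.2 kcal/mol. The blind forecast of 45.0 kcal/mol for the barrier in electronic energy above the minimum at the reactant end of the path at ωB97M-V/def2-TZVP//B3LYP-D3(BJ)/def2-SVP in the gas phase was 37.2 kcal/mol too low.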